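Which bonds are made and broken between the labelled atoms of `C/[N:5]=[N+:8](\C)[N-:1]C(=O)C(F)(F)F.C/[CH:6]=[CH:3]/[N+](=O)[O-]>>C[N:5]1[N:8](C)[N:1](C(=O)C(F)(F)F)[C@@H:3]([N+](=O)[O-])[C@@H:6]1C`, and what sits at each reacting atom?

As drawn, from left to right, this step is a 1,3-dipolar cycloaddition of an azimine to an alkene.

Two bonds have to be made, N5-C6 and N1-C3. As drawn, no bond breaks outright. N5-N8 drops to a single bond, and C6-C3 drops to a single bond.

The azimine `C/[N:5]=[N+:8](\C)[N-:1]C(=O)C(F)(F)F` is an open chain of three nitrogens. N5, at one end, bears a methyl group and is joined by its double bond to the middle atom N8, which bears another methyl group and the formal positive charge. N1, at the other end, bears the formal negative charge and a trifluoroacetyl group, attached through its carbonyl carbon. The alkene `C/[CH:6]=[CH:3]/[N+](=O)[O-]` has a methyl group and a hydrogen on C6, a nitro group and a hydrogen on C3, and its methyl and nitro groups stand trans across the double bond.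

The nitrogen that bears the trifluoroacetyl group is joined to the carbon that bears the nitro group, and the methyl-bearing N5 to the methyl-bearing C6. The product `C[C@H:6]1[C@H:3]([N+](=O)[O-])[N:1](C(=O)C(F)(F)F)[N:8](C)[N:5]1C` is a saturated ring of five atoms, three nitrogens in a row and two carbons. Every nitrogen of that ring is neutral as drawn. C3 and C6 are stereocentres in it.

The geometries are those optimised in the gas phase, and a solvent model enters by single-point energies on them; barriers are told in electronic energy, at B3LYP-D3(BJ)/def2-SVP; barriers are heights above the separated molecules. The transition state computed for this step is the exo one. This step's barrier is 9.0 kcal/mol in the gas phase and 12.1 kcal/mol in a conductor-like polarizable continuum model of acetonitrile, and the shift is +3.1 kcal/mol. In the class as counted, 203 steps, the median of the shifts is +4.1 kcal/mol, and +1.7 kcal/mol to +6.3 kcal/mol is the span of eight in ten; this step is one of the counted; it lies within that span. If a further step of this class is in question, add 4.1 kcal/mol to the value in the gas phase, and the result estimates that step's barrier in the conductor-like model of acetonitrile, in most cases within 2.4 kcal/mol (so far does the span reach from its median); the margin is on the shift alone, not on how true the continuum model is; more than half of the median shift is margin here (2.4 kcal/mol of 4.1 kcal/mol): the direction carries to a further step, the size much less so. Carried out on this step, the rule gives 9.0 kcal/mol plus 4.1 kcal/mol, that is 13.1 kcal/mol, beside 12.1 kcal/mol computed in the conductor-like model of acetonitrile, and that leaves 1.0 kcal/mol, inside the margin; the barrier in the gas phase, left as it is, lies 3.1 kcal/mol from the value computed in the conductor-like model of acetonitrile.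

How often such an estimate holds was counted on some computed cases of the class; for further cases it may hold less often.

This step's gas-phase barrier is better taken from ωB97M-V/def2-TZVP, which on the same geometries gives 18.2 kcal/mol.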